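In the step `C[C:5](C)=[N:4][CH:1](C)[C:6](N)=O>>C[C:5](C)=[N+:4]([C:6](N)=O)[CH-:1]C`, the bond C6-N4 forms and the bond C1-C6 breaks. On the left, C6, the carbonyl carbon of the amide group, is bonded to C1, and N4 is joined to C1 and, by a double bond, to C5, which carries two methyl groups. On the right, the amide group stands on N4, which bears a formal positive charge, while C1 keeps its methyl group and its hydrogen and bears a formal negative charge. The amide group thus migrates from C1 to the neighbouring N4. The calculation locates a saddle point for this migration at which three of the four labelled atoms form a ring, and a bond that changes lies outside that ring.

The saddle point and the minima on both sides were optimised at B3LYP-D3(BJ)/def2-SVP in the gas phase. The levels M06-2X/def2-TZVP and ωB97M-V/def2-TZVP enter as single points on those structures. How high does the saddle point stand above the reactant end of the path at each of these levels? How far do the numbers differ from one level to the next? And what does each level give for the energy between the two minima?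

The level is B3LYP-D3(BJ)/def2-SVP in the gas phase and the energies are given in electronic energy, unless something else is named; a barrier is counted from the minimum at the reactant end of the path. For this migration of the amide group from C1 to N4, keeping the structures of the saddle point and of the minima on both sides as B3LYP-D3(BJ)/def2-SVP gave them, the barrier in electronic energy above the minimum at the reactant end of the path in the gas phase is 63.4 kcal/mol at B3LYP-D3(BJ)/def2-SVP, 66.8 kcal/mol at M06-2X/def2-TZVP and 69.1 kcal/mol at ωB97M-V/def2-TZVP.

The two ends of the path come next. Between reactant and product, the calculation finds a 41.5 kcal/mol reaction energy in electronic energy between the minima at the two ends of the path at B3LYP-D3(BJ)/def2-SVP in the gas phase. The single-point energies on those minima come to a 47.1 kcal/mol reaction energy in electronic energy between the minima at the two ends of the path at M06-2X/def2-TZVP//B3LYP-D3(BJ)/def2-SVP in the gas phase. A further single point on them yields a 49.7 kcal/mol reaction energy in electronic energy between the minima at the two ends of the path at ωB97M-V/def2-TZVP//B3LYP-D3(BJ)/def2-SVP in the gas phase.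

How large is the gap between the barrier at the level of the optimisation and the barrier at each single-point level? In electronic energy in the gas phase, the change from B3LYP-D3(BJ)/def2-SVP to M06-2X/def2-TZVP//B3LYP-D3(BJ)/def2-SVP raises the barrier, counted from the minimum at the reactant end of the path, by 3.3 kcal/mol. For the remaining level, in electronic energy in the gas phase, the change from B3LYP-D3(BJ)/def2-SVP to ωB97M-V/def2-TZVP//B3LYP-D3(BJ)/def2-SVP raises the barrier, counted from the minimum at the reactant end of the path, by 5.7 kcal/mol.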